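`COC[N:8]=[N+:4]=[N-:9].COC(=O)OC[C:2]#[CH:7]>>COC[n:8]1[n:4][n:9][cH:7][c:2]1COC(=O)OC`

`C=CC[N:8]=[N+:4]=[N-:9].COC(=O)OC[C:2]#[CH:7]>>C=CC[n:8]1[n:4][n:9][cH:7][c:2]1COC(=O)OC`

The pair shown is made of two reactions of a single class: from left to right as drawn, a 1,3-dipolar cycloaddition of an azide to an alkyne each time.

Same in the methoxymethyl member and the allyl member: the alkyne on the left, and the three-nitrogen azide chain it meets. In the alkyne, terminal C7 carries a hydrogen and is triple-bonded to C2, and C2 carries the methylene end of a methyl carbonate arm. The azide chain runs N8, N4, N9, with a formal positive charge on N4, a formal negative charge on N9, and the substituent on N8. On the right of each reaction stands one molecule, a triazole, with N8, N4, N9, C7 and C2 closed into a ring of five atoms. Two bonds are new on that side: N8-C2 forms and N9-C7 forms. The triple bond between C2 and C7 is gone. The azide chain is gone too: its three nitrogens are ring atoms now, and the formal charges on N4 and N9 have disappeared. The one changed group is the substituent on N8: methoxymethyl in the methoxymethyl member, allyl in the allyl member. On the left it sits on N8, an atom whose bonds change, joined through its methylene carbon. On the right it sits on that same N8, and the ring neighbour there is C2, with the carbonate arm.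

Reaction energies are ranked with their signs, the more negative being the lower, and not ranked at 1.0 kcal/mol or less apart; only the medium changes; the reaction energies stay electronic and at B3LYP-D3(BJ)/def2-SVP; the four numbers rest on the structures optimised in the gas phase; both reaction energies are defined alike: the difference between the separate, relaxed molecules of the two sides, with the left-hand side subtracted. In the gas phase, -80.6 kcal/mol is computed as the reaction energy of the methoxymethyl member, -80.7 kcal/mol as that of the allyl member; with a difference of 0.1 kcal/mol no lower member is named. Taken in a conductor-like polarizable continuum model of acetonitrile, the reaction energy is -80.3 kcal/mol in the methoxymethyl member's case and -81.6 kcal/mol in the allyl member's; the two differ by 1.3 kcal/mol, with the allyl member the lower. The difference, the allyl member's reaction energy less the methoxymethyl member's, is itself a reaction energy: that of a formal exchange, the allyl member's reaction run forwards and the methoxymethyl member's run backwards. From the gas phase to the conductor-like model of acetonitrile, +0.3 kcal/mol is the shift of the methoxymethyl member's reaction energy and -0.9 kcal/mol that of the allyl member's; the difference reads -0.1 kcal/mol in the gas phase and -1.3 kcal/mol in the conductor-like model of acetonitrile and so changes by 1.2 kcal/mol. Within the class (420 counted pairs from 327 reactions), the median shift of a reaction energy is 1.2 kcal/mol in size, the median change of a difference 0.4 kcal/mol; eight in ten differences change by 1.0 kcal/mol or less; 264 pairs can be ranked in the gas phase, and in the conductor-like model of acetonitrile the ranking is unchanged in 215, reversed in 1 and lost, as too close, in 48; this pair was itself counted. If the pair is a new one of this class, take the difference as it stands in the gas phase and use that value in the conductor-like model of acetonitrile: eight pairs out of ten stay within 1.0 kcal/mol; in 215 of the 264 ranked pairs the lower member stays the same; for a single reaction energy the median shift is 1.2 kcal/mol, two times the difference's 0.4 kcal/mol or more; what is measured is the change of medium, not the error of the continuum model. Held against that rule, this pair's difference changes by 1.2 kcal/mol, outside the rule's 1.0 kcal/mol; in the gas phase no lower member can be named, while in the conductor-like model of acetonitrile the allyl member lies lower.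

How often such an estimate holds was counted on some computed cases of the class; for further cases it may hold less often.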